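A: How high a climb separates the two sides of this reaction: `c1(-c2occc2)c(C#N)c([S:1][CH2:8]CCN)nc(c1C#N)N.c1ccc2C(=O)[N:3](C(=O)c2c1)[O:5]>>o1cccc1-c1c(C#N)c([S:1][CH:8]CCN)nc(c1C#N)N.c1cccc2C(=O)[N:3](C(=O)c21)[OH:5]`?

B: Read it from the structures. What has to change?

A: H8 sits on C8 in the substrate and on O5 in the product that keeps the phthalimide frame. H8-O5 forms and C8-H8 breaks.

A: In kind, the step is a hydrogen atom transfer to the phthalimide N-oxyl radical.

B: What surrounds C8?

A: C8 is a methylene carbon bonded to S1 and to a chain of two further carbons, and an amino group caps that chain. S1 joins C8 to a pyridine ring that bears two cyano groups, an amino group and a furan ring. A ring nitrogen stands next to the carbon that bears S1.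

B: The two amino groups carry hydrogens too. Do they appear among the changes?

A: As drawn, both amino groups are the same on the two sides. The other hydrogen on C8 stays there in the product.

B: And the phthalimide oxyl?

A: O5 is bonded to N3, and N3 sits between the two carbonyl groups of the imide ring. As drawn, O5 carries the unpaired electron. On the right, that electron is drawn on C8, next to S1.

B: Then the open questions. At the saddle point, how far is H8 from C8, and how far from O5? Do S1-C8 and N3-O5 take part as well?

A: Take H8. The reactant side has C8-H8 of length 1.09 Å at the path's reactant end, and the saddle point has lengths of 1.21 Å for H8-O5 and 1.34 Å for C8-H8 at the transition state. The product side shows H8-O5 of length 0.98 Å at the end of the path.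

B: What of S1-C8, beside the reacting carbon?

A: The optimised structures show S1-C8 at 1.82 Å at the path's reactant end, an S1-C8 distance of 1.75 Å at the saddle and an S1-C8 distance of 1.71 Å at the path's end.

B: And N3-O5?

A: Computed, this bond has N3-O5 measuring 1.25 Å at the start of the path, an N3-O5 distance of 1.32 Å in the transition state and an N3-O5 distance of 1.36 Å at the product end.

B: That is the geometry. How high is the climb, then?

A: For the energies, the scale is gas-phase free energy (298 K, 1 atm, low modes treated after Grimme), from the complex of both partners. The coordinates and energies were computed with OrbMol v2 (a neural network potential). The potential was fitted to ωB97M-V with def2-TZVPD. Electronic energies were corrected by a small network trained on like steps at the potential's target DFT level. The climb comes out as a barrier of 19.9 kcal/mol. One arrangement and conformer of the partners was followed, and a lower one is not ruled out.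

B: And where do the two sides lie against each other?

A: The calculation assigns the step an 11.3 kcal/mol reaction energy, from start to end of the path, with the products still together as one complex. The thermal terms were taken from the potential without the correction.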